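The bonds to be made and broken are read from the reaction as drawn: `CO[CH:5]=[C:9]=O.CC(C)[C:3](C)=[C:4]=O>>CO[C@H:5]1[C:9](=O)[C@@:3](C)(C(C)C)[C:4]1=O`. As drawn, from left to right, this step is a [2+2] cycloaddition of two ketenes to a cyclobutane-1,3-dione. Two bonds form, C5-C4 and C9-C3. C5-C9 drops to a single bond, and C3-C4 drops to a single bond. In methoxyketene, C5 is the terminal carbon of the ketene unit, bearing a methoxy group through its oxygen and one hydrogen, and C9 is the central carbon, doubly bonded to oxygen. In its partner, C3 is the terminal carbon, bearing a methyl group and an isopropyl group, and C4 is the central carbon, also doubly bonded to oxygen. Each new bond links the terminal carbon of one ketene to the central carbon of the other. The product ring has four members, in the sequence C5, C9, C3, C4. C9 and C4 are its carbonyl carbons, and C5 and C3 stand between them. C5 and C3 are stereocentres in the product, each drawn with a defined configuration. Barriers are heights above the separated molecules; the structures are the gas-phase ones throughout, and a solvent model is laid on them in single-point calculations; one level serves throughout, B3LYP-D3(BJ)/def2-SVP, and the energies are electronic. In the gas phase this step's barrier is 12.2 kcal/mol; in a conductor-like polarizable continuum model of toluene it is 10.7 kcal/mol, a shift of -1.5 kcal/mol with the change of medium. With 51 steps of this class counted, the median shift of the barrier is -2.5 kcal/mol; eight of ten lie between -3.5 kcal/mol and -1.7 kcal/mol; this step, itself counted, lies above that span. Where a further step of this class comes in, take 2.5 kcal/mol off the value in the gas phase, and the result estimates that step's barrier in the conductor-like model of toluene; the margin on that is 1.0 kcal/mol, the span's greatest distance from the median; no error of a continuum model is in that margin, only the spread of the shift. Worked through for this step, 12.2 kcal/mol less 2.5 kcal/mol equals 9.7 kcal/mol; in the conductor-like model of toluene the calculation finds 10.7 kcal/mol; the two lie 1.0 kcal/mol apart, inside the margin; the barrier in the gas phase, left as it is, lies 1.5 kcal/mol from the value computed in the conductor-like model of toluene; the margin goes by the span's longer side, so a step past the end that lies nearer the median may still be inside it.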